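What can be read off before any number is known? One partner, `[CH:3]#[N+:8][CH2-:1]`, has no substituent on either end of its three-atom chain: C3 is tied to N8 by a triple bond, N8 bears the formal plus charge, and C1, a methylene end, bears the formal minus charge. The other partner, `CC/[CH:7]=[CH:5]/C=O`, has a double bond between C7 and C5, with the ethyl group on C7 and the formyl group on C5. What has to be settled is which end of the chain meets which carbon of that double bond.

Two answers are on the table. Path 1 runs `[CH:3]#[N+:8][CH2-:1].CC/[CH:7]=[CH:5]/C=O>>CC[C@@H:7]1[CH:3]=[N:8][CH2:1][C@H:5]1C=O`, and C3-C7 and C1-C5 form. Path 2 runs `[CH:3]#[N+:8][CH2-:1].CC/[CH:7]=[CH:5]/C=O>>CC[C@@H:7]1[CH2:1][N:8]=[CH:3][C@H:5]1C=O`, and C3-C5 and C1-C7 form. In both paths C5-C7 drops to a single bond and C3-N8 drops to a double bond.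

Which pairing should carry the lower barrier? The forecaster reasoned that C1 would act as the nucleophilic end of the chain, which is probably mistaken: in this nitrile ylide the nucleophilic end is usually taken to be C3. It reasoned that the formyl group would polarize the double bond and make C7 the electrophilic site. The forecaster argued that path 2 would pair those two atoms in C1-C7. On that premise about C1, path 1 should be mismatched, with C1 meeting the less electrophilic C5 and the supposedly electrophilic C3 meeting the electron-poor C7. The forecaster expected that path 2 would have the lower barrier. The forecaster guessed a size for the gap as well.

One convention comes first: energies are given in electronic energy at ωB97M-V/def2-TZVP//B3LYP-D3(BJ)/def2-SVP in the gas phase, unless something else is named, and a barrier is counted from the separated molecules. The blind forecast that path 2 would have the lower barrier does not hold: the barrier in electronic energy above the separated molecules at ωB97M-V/def2-TZVP//B3LYP-D3(BJ)/def2-SVP in the gas phase on path 2, 5.5 kcal/mol, is higher than that on path 1, 3.3 kcal/mol. On the size of the gap, the blind forecast of 4.0 kcal/mol for the gap by which path 2 would lie below the other, both barriers taken in electronic energy above the separated molecules at ωB97M-V/def2-TZVP//B3LYP-D3(BJ)/def2-SVP in the gas phase, came out 6.2 kcal/mol too large.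

Two heights are a start, and a sceptic wants to see what stands behind them. What do the structures at the two saddle points look like? In both, the formyl group is turned s-trans to the reacting C5-C7 double bond. Take path 1: C1-C5 at the transition state of path 1, 2.66 Å, is longer than C3-C7, 2.29 Å. Path 2 pairs its atoms the other way: C1-C7 at the transition state of path 2, 2.39 Å, is shorter than C3-C5, 2.51 Å.

What do the two barriers amount to when they are set side by side? The barrier in electronic energy above the separated molecules at ωB97M-V/def2-TZVP//B3LYP-D3(BJ)/def2-SVP in the gas phase of path 2 lies 2.2 kcal/mol above that of path 1, and path 1 is favoured over path 2, of the paths computed.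

Two questions remain open about these saddle points: how far along its path each one stands, and where the charge sits. Both need a convention: bond orders are Wiberg bond orders in the IAO basis and charges are IAO charges, at B3LYP-D3(BJ)/def2-SVP. On the position, the transition state is early in both paths.

Now the charges, atom by atom. Start at C3: the charge on C3 at the transition state of path 1, -0.10 e, and that at the transition state of path 2, -0.08 e, are about the same. At C1, the methylene end, the charge on C1 at the transition state of path 2, -0.24 e, is more negative than that at the transition state of path 1, -0.21 e. What about the two carbons of the double bond? Path 1 shows a charge of -0.08 e on C7 at the transition state of path 1 and a charge of -0.24 e on C5. Path 2 shows a charge of -0.12 e on C7 at the transition state of path 2 and a charge of -0.20 e on C5.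

What does each ring closure give once the products have relaxed? Path 1 comes to a reaction energy of -72.1 kcal/mol in electronic energy between the separate, relaxed molecules of the two sides at ωB97M-V/def2-TZVP//B3LYP-D3(BJ)/def2-SVP in the gas phase on path 1. Path 2 comes to a reaction energy of -71.1 kcal/mol in electronic energy between the separate, relaxed molecules of the two sides at ωB97M-V/def2-TZVP//B3LYP-D3(BJ)/def2-SVP in the gas phase on path 2.

One check remains: what barriers does the method behind the geometries give? The barrier in electronic energy above the separated molecules at B3LYP-D3(BJ)/def2-SVP in the gas phase on path 2, 2.8 kcal/mol, is higher than that on path 1, 0.6 kcal/mol.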